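`CC(=O)c1cccc(-[c:7]2[n:8][s:9][c:2](=O)[o:6]2)c1`

Start with the drawing. The heterocycle is a five-membered ring. Its atoms run C7, N8, S9, C2, O6 and back to C7. C7 carries an aryl ring, and that aryl ring has an acetyl group in the meta position. C2 stands between S9 and O6 and carries a carbonyl oxygen. Apart from these two groups, nothing else hangs on the heterocycle.

The reaction as drawn is `CC(=O)c1cccc(-[c:7]2[n:8][s:9][c:2](=O)[o:6]2)c1>>CC(=O)c1cccc([C:7]#[N+:8][S-:9])c1.O=[C:2]=[O:6]`.

The step drawn here, read from left to right, is a loss of carbon dioxide from a 1,3,4-oxathiazol-2-one to a nitrile sulfide.

Two ring bonds break, C7-O6 and S9-C2. On the right, C7 is triply bonded to N8, with a formal plus on N8 and a formal minus on S9. C2 and O6 leave with the carbonyl oxygen as carbon dioxide.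

The forecaster reasoned that both breaking bonds were ordinary single bonds to heteroatoms, with no weak link among them. The forecaster judged that the meta acetyl group would raise the barrier slightly at most. For the step as a whole, carbon dioxide should be a very stable molecule to release. The nitrile sulfide should pay that back as a high-energy dipole with a weak nitrogen-sulfur bond. The forecaster expected the two effects to come close to cancelling, and it expected the products to lie above the reactant.

How high is the climb, and counted from where? Barriers are counted from the reactant at its lowest located minimum; unless something else is named they are given in electronic energy, in the gas phase, at ωB97M-V/def2-TZVP//B3LYP-D3(BJ)/def2-SVP. For this saddle point, the calculation finds a 42.3 kcal/mol barrier in electronic energy above the reactant at its lowest located minimum at ωB97M-V/def2-TZVP//B3LYP-D3(BJ)/def2-SVP in the gas phase. The blind forecast of 33.0 kcal/mol for the barrier in electronic energy above the reactant at its lowest located minimum at ωB97M-V/def2-TZVP//B3LYP-D3(BJ)/def2-SVP in the gas phase was 9.3 kcal/mol too low.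

The count can start elsewhere too, and the same saddle point also has a 41.6 kcal/mol barrier in electronic energy above the minimum at the reactant end of the path at ωB97M-V/def2-TZVP//B3LYP-D3(BJ)/def2-SVP in the gas phase.

Now keep the geometries and change the method. On the geometries optimised at B3LYP-D3(BJ)/def2-SVP, the saddle point's and those of the minima on both sides, the barrier in electronic energy above the reactant at its lowest located minimum in the gas phase comes to 34.7 kcal/mol at B3LYP-D3(BJ)/def2-SVP, 35.1 kcal/mol at B3LYP-D3(BJ)/6-31G(d), 42.1 kcal/mol at M06-2X/6-31G(d) and 42.3 kcal/mol at ωB97M-V/def2-TZVP. Going from B3LYP-D3(BJ)/def2-SVP to B3LYP-D3(BJ)/6-31G(d)//B3LYP-D3(BJ)/def2-SVP, in electronic energy in the gas phase, moves the barrier, counted from the reactant at its lowest located minimum, by 0.5 kcal/mol, which counts as about the same. On the other swap, going from B3LYP-D3(BJ)/def2-SVP to M06-2X/6-31G(d)//B3LYP-D3(BJ)/def2-SVP, in electronic energy in the gas phase, raises the barrier, counted from the reactant at its lowest located minimum, by 7.4 kcal/mol.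

Continuum solvent comes last, with two models for each of two solvents. Going from the gas phase to a conductor-like polarizable continuum model of acetonitrile at B3LYP-D3(BJ)/def2-SVP, in electronic energy, lowers the barrier, counted from the reactant at its lowest located minimum, by 1.4 kcal/mol, and going from the gas phase to the SMD (solvation model based on density) continuum model of acetonitrile at B3LYP-D3(BJ)/def2-SVP, in electronic energy, lowers the barrier, counted from the reactant at its lowest located minimum, by 1.8 kcal/mol. Going from the gas phase to a conductor-like polarizable continuum model of toluene at B3LYP-D3(BJ)/def2-SVP, in electronic energy, moves the barrier, counted from the reactant at its lowest located minimum, by 0.6 kcal/mol, which counts as about the same, and going from the gas phase to the SMD (solvation model based on density) continuum model of toluene at B3LYP-D3(BJ)/def2-SVP, in electronic energy, moves the barrier, counted from the reactant at its lowest located minimum, by 1.0 kcal/mol, which counts as about the same.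

That leaves where the step leads. The path ends on a 17.5 kcal/mol reaction energy in electronic energy between the minima at the two ends of the path at ωB97M-V/def2-TZVP//B3LYP-D3(BJ)/def2-SVP in the gas phase. Next comes an 8.5 kcal/mol reaction energy in electronic energy between the minima at the two ends of the path at B3LYP-D3(BJ)/def2-SVP in the gas phase. The final figure is a 22.5 kcal/mol reaction energy in electronic energy between the separate, relaxed molecules of the two sides at ωB97M-V/def2-TZVP//B3LYP-D3(BJ)/def2-SVP in the gas phase. The blind forecast of 7.0 kcal/mol for the reaction energy in electronic energy between the separate, relaxed molecules of the two sides at ωB97M-V/def2-TZVP//B3LYP-D3(BJ)/def2-SVP in the gas phase was 15.5 kcal/mol too low.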